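`c1coc([C:9]2=[CH:10][C:7](=[O:2])[C:5](=[O:3])[O:4]2)c1>>c1coc([C:9]([CH:10]=[C:7]=[O:2])=[O:4])c1.[C-:5]#[O+:3]`

`FC(F)[C:9]1=[CH:10][C:7](=[O:2])[C:5](=[O:3])[O:4]1>>FC(F)[C:9]([CH:10]=[C:7]=[O:2])=[O:4].[C-:5]#[O+:3]`

Each of the two reactions drawn here, read from left to right, is a loss of carbon monoxide from a furan-2,3-dione to an alpha-oxoketene.

The single change between the two structures is the group on C9: the 2-furyl member carries a furan ring there, attached through the ring carbon next to the furan oxygen, and the difluoromethyl member carries a carbon bearing two fluorine atoms and one hydrogen. The rest of each reactant is drawn alike. Each reactant has a five-membered ring that holds one oxygen atom, one carbon-carbon double bond and two adjacent carbonyl groups. Going round that ring, the atoms are C9, C10, C7, C5 and O4, with O2 on C7 and O3 on C5. In both members two ring bonds break, O4-C5 and C5-C7, and no bond forms between atoms that were apart. C5 departs with O3 as carbon monoxide, and C5-O3 rises to a triple bond. In the open chain that remains, O4-C9 rises to a double bond, C10-C9 drops to a single bond and C7-C10 rises to a double bond. C9 is an end of neither breaking bond; it is bonded to O4, an end of O4-C5, and the changed group stands directly on C9. The other product in each member is a ketene unit of O2, C7 and C10, joined through C10 to the carbonyl carbon C9, which keeps the group.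

The kind of energy and the level stay the same throughout: electronic energy, at B3LYP-D3(BJ)/def2-SVP; the zero of both barriers is the reactant at its lowest located minimum; gaps of 1.0 kcal/mol or less are left uncalled; each structure is the one optimised in the gas phase, with the solvent model added by a single-point calculation.

The barriers in the gas phase are 27.3 kcal/mol for the 2-furyl member and 23.9 kcal/mol for the difluoromethyl member; the difluoromethyl member's is the lower by 3.4 kcal/mol.

In a conductor-like polarizable continuum model of acetonitrile the calculation gives 31.0 kcal/mol for the 2-furyl member and 26.8 kcal/mol for the difluoromethyl member, a gap of 4.2 kcal/mol with the difluoromethyl member as the lower.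

Going from the gas phase to the conductor-like model of acetonitrile, the barrier of the 2-furyl member moves by +3.7 kcal/mol, that of the difluoromethyl member by +2.9 kcal/mol; with its sign, as the difluoromethyl member's barrier less the 2-furyl member's, the gap reads -3.4 kcal/mol and then -4.2 kcal/mol: a move of 0.8 kcal/mol.

Among 345 counted pairs that 238 reactions of the class form, the median size of a barrier's move is 3.0 kcal/mol, that of a gap's move 0.4 kcal/mol; 0.9 kcal/mol or less is the move of eight gaps in ten; 196 of the pairs have a gap that is called in the gas phase: in the conductor-like model of acetonitrile the order is kept in 183 of these, turned round in none and too close to call in 13; the count takes in this pair too.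

When a further pair of the class is taken up, take the gap in the gas phase as the estimate of the gap in the conductor-like model of acetonitrile, usually to within 0.9 kcal/mol; the barriers themselves move at least twice as far: 3.0 kcal/mol in the median against 0.4 kcal/mol; what is counted is what the change of medium does to a pair's gap, not the error of the continuum model.

Worked on this pair: a move of 0.8 kcal/mol, within the allowance of 0.9 kcal/mol; the pair's order holds: the difluoromethyl member has the lower barrier in the gas phase and in the conductor-like model of acetonitrile.

How often such an estimate holds was counted on some computed cases of the class; for further cases it may hold less often.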